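`C[N+:6](C)([CH2:2][C:4](C1CCC1)=[CH2:3])[O-:9]`

Start with the bonds you have to make and break, C3-O9 and C2-N6, and read them off this drawing: `C[N+:6](C)([CH2:2][C:4](C1CCC1)=[CH2:3])[O-:9]>>C[N:6](C)[O:9][CH2:3][C:4](C1CCC1)=[CH2:2]`. The step drawn here, read from left to right, is a [2,3]-Meisenheimer rearrangement of an allylic amine oxide.

What do you have on the left? An amine oxide: N6 carries a formal plus charge, O9 carries a formal minus charge, and N6 is bonded to O9, to two methyl groups and to C2. From C2, a methylene carbon, a single bond runs to C4, and a double bond joins C4 to C3, a methylene end.

Now what is different on the right? C3-O9 is a new bond, and C2-N6 is gone. C3-C4 drops to a single bond, and C4-C2 rises to a double bond. Where does the oxygen end up, then? It is bonded to C3, the opposite end of the three-carbon unit from the carbon that nitrogen held, and C2 is now the methylene end of the alkene. What about the charges? The molecule on the right carries no formal charge, with a neutral N6 bonded to O9.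

What else is drawn? A cyclobutyl group, a ring of four carbons. It stands on C4, the middle atom of the three-carbon unit, and C4 bears no hydrogen on either side.

The level is B3LYP-D3(BJ)/def2-SVP in the gas phase, for geometries and harmonic frequencies too; each reaction energy is the difference between the reactant and the product, each at its lowest located minimum: what the product side has, less what the reactant side has; throughout this class one molecule becomes another; each species counts as an ideal gas at 1 atm, 298.15 K; what is called the entropy term is minus the temperature times the change of entropy: plus where entropy is lost, minus where it is gained. The electronic reaction energy of this step, -14.2 kcal/mol, becomes -15.5 kcal/mol in free energy: the correction amounts to -1.3 kcal/mol. -1.1 kcal/mol is the entropy term by itself: with the count of molecules unchanged, translation carries over and rotation nearly so; zero-point energy and thermal enthalpy account for the other -0.2 kcal/mol of the correction. Across all classes, over 17,607 computed steps in which one molecule becomes another (none larger than 26 non-hydrogen atoms), the corrections have +0.1 kcal/mol as their median, and four in five of them lie from -1.6 kcal/mol to +3.1 kcal/mol; without a class to go by, the rule by the count of molecules gives the estimate: the electronic reaction energy itself, with a margin of 3.0 kcal/mol. Among 91 counted steps of this class the median correction is -1.8 kcal/mol; -2.5 kcal/mol to -1.0 kcal/mol holds four in five; this step's own correction lies inside that range. Knowing the class sharpens the estimate: take 1.8 kcal/mol off the electronic reaction energy of a further step to reach the one in free energy, margin 0.8 kcal/mol, and at least four in five of the counted corrections lie that near the median; it is the correction's spread that the margin measures: how accurate the reaction energy is at this level is another matter. This step by the count of molecules: -14.2 kcal/mol unchanged, against -15.5 kcal/mol from the calculation, a gap of 1.3 kcal/mol, inside the count's margin of 3.0 kcal/mol. With the class known, -14.2 kcal/mol less 1.8 kcal/mol comes to -16.0 kcal/mol, which leaves 0.5 kcal/mol to the computed -15.5 kcal/mol, inside the class's margin of 0.8 kcal/mol; here the class's rule comes nearer.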